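Start with what is drawn and trust nothing else. At the reactant end of the path the two partners stand apart: `C=C[N:6]=[N+:4]=[N-:9].FC[C:8]#[CH:2]>>C=C[n:6]1[n:4][n:9][cH:2][c:8]1CF`. The azide is a chain of three nitrogens, N6, N4 and N9, with a formal positive charge on N4 and a formal negative charge on N9. N6 carries the vinyl group. The alkyne has its triple bond between C8 and C2; C8 carries the fluoromethyl group and C2 carries a hydrogen.

As drawn, from left to right, this step is a 1,3-dipolar cycloaddition of an azide to an alkyne.

The product as drawn has a five-membered ring. Two bonds form, N6-C8 and N9-C2. N6 ends up bound to C8 and N9 to C2, so the ring holds N6, N4, N9, C2 and C8. The links C8-C2 and N4-N9 both stay inside that ring. The vinyl group stays on N6 and the fluoromethyl group stays on C8, so the two groups sit on neighbouring ring atoms, and C2 keeps its hydrogen.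

The height of the pass and its place on the path are for the calculation to say. What follows is electronic energy at B3LYP-D3(BJ)/def2-SVP in the gas phase, with each barrier counted from the complex of the two partners, wherever nothing else is named. By bond order is meant the Wiberg bond order in the IAO basis, by charge the IAO charge.

Take the two pairs of atoms that must meet. How close do N6 and C8 stand on the climb, and N9 and C2? 26% of the way along the stretch of the path in which the bonds change, the electronic energy at B3LYP-D3(BJ)/def2-SVP in the gas phase lies 17.0 kcal/mol above the complex of the two partners; N6-C8 measures 2.28 Å (bond order 0.20), N9-C2 measures 2.17 Å (0.26).

Keep N6-C8 and N9-C2 in view. Where does the transition state lie? 32% of the stretch of the path in which the bonds change lies before the transition state. How much of the change in N6-C8 and N9-C2 has been made by then, in bond order? The two forming bonds have made 23% of their change in bond order at the transition state, on average: by that measure (under 40% early, over 60% late) it is early; where it lies on the way, in per cent of the stretch, is another measure. And how high is that transition state? The calculation arrives at a barrier that comes to 17.4 kcal/mol in electronic energy above the complex of the two partners at B3LYP-D3(BJ)/def2-SVP in the gas phase. Beside that barrier comes a barrier that comes to 22.6 kcal/mol in electronic energy above the complex of the two partners at ωB97M-V/def2-TZVP//B3LYP-D3(BJ)/def2-SVP in the gas phase. The path runs in one stage.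

The sceptic's attention returns to N6, C8, N9 and C2. What do N6-C8 and N9-C2 measure at the close of the stretch? 99% of the way along the stretch of the path in which the bonds change, the electronic energy at B3LYP-D3(BJ)/def2-SVP in the gas phase lies 49.3 kcal/mol below the complex of the two partners; N6-C8 measures 1.48 Å (bond order 1.13), N9-C2 measures 1.38 Å (1.28). The point at 99% of that stretch is not the path's end: its energy stands 17.2 kcal/mol above the minimum at the product end of the path. The calculation gives a -66.5 kcal/mol reaction energy in electronic energy between the minima at the two ends of the path at B3LYP-D3(BJ)/def2-SVP in the gas phase.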